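Which bonds change in the step `COC(=O)O[C:6]1=[CH:4][CH2:2][N:1]=[N:7][CH2:8]1>>COC(=O)O[C:6]([CH:4]=[CH2:2])=[CH2:8].[N:1]#[N:7]`, and what sits at the reacting atoms?

The step drawn here, read from left to right, is a retro-Diels-Alder loss of dinitrogen from a 3,6-dihydropyridazine to a diene.

The bonds to be broken are C2-N1 and C8-N7, and no pair of atoms that is unbonded in the reactant gains a bond. C2-C4 rises to a double bond, C6-C8 rises to a double bond, C4-C6 drops to a single bond and N7-N1 rises to a triple bond. The reactant is a ring of six atoms, with the sequence C6, C4, C2, N1, N7, C8, and its drawn double bonds join C6 to C4 and N1 to N7. C2 is a methylene carbon bonded to N1, and C8 is a methylene carbon bonded to N7. C4 carries one hydrogen. C6 carries the oxygen of a methyl carbonate group, the one substituent on the ring other than hydrogen. One product is an open chain of four carbons, C2, C4, C6 and C8, with methylene ends at C2 and C8 and the carbonate oxygen on the inner carbon C6. The other product is dinitrogen, made of N1 and N7.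

Barriers are heights above the reactant at its lowest located minimum; one level serves throughout, B3LYP-D3(BJ)/def2-SVP, and the energies are electronic; the geometries are those optimised in the gas phase, and a solvent model enters by single-point energies on them.

The barrier of this step is 10.1 kcal/mol in the gas phase, 11.0 kcal/mol in a conductor-like polarizable continuum model of toluene, and the shift is +0.9 kcal/mol.

Across the 345 steps counted in this class, a median shift of +1.0 kcal/mol is found, and a span of +0.5 kcal/mol to +1.2 kcal/mol for eight of ten; this step is one of the counted; it lies within that span.

Should a further step of the class come up, the estimate of the barrier in the conductor-like model of toluene is the value in the gas phase plus 1.0 kcal/mol; the margin on that is 0.5 kcal/mol, the span's greatest distance from the median; what the margin covers is the shift's spread among the counted steps, not a model's error.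

With this step's own numbers the rule reads 10.1 kcal/mol plus 1.0 kcal/mol, or 11.1 kcal/mol, while the conductor-like model of toluene gives 11.0 kcal/mol, a distance of 0.1 kcal/mol, inside the margin; with nothing added the gap would be 0.9 kcal/mol.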